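`Fc1ccccc1/[N:9]=[CH:7]/[O:2][c:4]1ccccc1>>Fc1ccccc1[N:9]([CH:7]=[O:2])[c:4]1ccccc1`

`CC/[N:9]=[CH:7]/[O:2][c:4]1ccccc1>>CC[N:9]([CH:7]=[O:2])[c:4]1ccccc1`

Each of the two reactions drawn here, read from left to right, is a Chapman rearrangement.

The single change between the two structures is the group on N9: the 2-fluorophenyl member carries a 2-fluorophenyl ring there, the ethyl member an ethyl group. The remaining atoms of the two reactants are the same. N9 is doubly bonded to C7, C7 bears one hydrogen and O2, and O2 is bonded to C4, a carbon of an unsubstituted phenyl ring. Each reactant is thus a phenyl ester of a formimidic acid substituted on nitrogen. In both reactions the phenyl ring passes from oxygen to nitrogen: the C4-N9 bond forms and the C4-O2 bond breaks. In the same step, C7-N9 drops to a single bond and O2-C7 rises to a double bond. The varied group stands directly on N9, an atom of the bond that forms, and it stays on that atom. In the 2-fluorophenyl member a ring carbon is bonded to N9, and the fluorine stands on the ring carbon next to it. In the ethyl member the methylene carbon is bonded to N9, and the methyl carbon is attached to that methylene carbon. Each product is a formamide: N9 carries the phenyl ring through C4, the formyl group made up of C7 and O2, and the varied group.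

The zero of both barriers is the reactant at its lowest located minimum; no structure is optimised anew in the solvent model: the geometries are the gas-phase ones; electronic energy and the level B3LYP-D3(BJ)/def2-SVP apply to every barrier here; at 1.0 kcal/mol or less a gap counts as too close to call. In the gas phase the barrier is 43.1 kcal/mol for the 2-fluorophenyl member and 45.3 kcal/mol for the ethyl member; the gap is 2.2 kcal/mol, and the lower barrier is the 2-fluorophenyl member's. For the 2-fluorophenyl member the barrier in a conductor-like polarizable continuum model of toluene is 42.7 kcal/mol, for the ethyl member it is 43.8 kcal/mol, a gap of 1.1 kcal/mol with the 2-fluorophenyl member as the lower. From the gas phase to the conductor-like model of toluene the 2-fluorophenyl member's barrier moves by -0.4 kcal/mol and the ethyl member's by -1.5 kcal/mol; the gap between the two, counted as the ethyl member's barrier less the 2-fluorophenyl member's, changes from +2.2 kcal/mol to +1.1 kcal/mol, by 1.1 kcal/mol. With 178 pairs of 132 reactions of this class counted, barriers move by 1.1 kcal/mol in the median, gaps by 0.4 kcal/mol, each taken without its sign; in eight of ten pairs the gap moves by 0.8 kcal/mol at most; among the 99 pairs with a called gap in the gas phase the order is the same in the conductor-like model of toluene for 85, the other way round for none and too close to call for 14; the count takes in this pair too. Where a further pair of the class comes in, the gap in the gas phase carries over to the conductor-like model of toluene as it is, within 0.8 kcal/mol in eight cases of ten; against a gap's 0.4 kcal/mol, a barrier's own median move is 1.1 kcal/mol: twice as much or more; none of these numbers says how accurate the continuum model is. This pair's gap moves by 1.1 kcal/mol, beyond the allowance of 0.8 kcal/mol; the order of the two holds, with the 2-fluorophenyl member the lower in the gas phase as in the conductor-like model of toluene.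

How often such an estimate holds was counted on some computed cases of the class; for further cases it may hold less often.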